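`CC[C:6](C)=[C:1]=O.C1[CH:9]=[CH:4]1`

An ethyl group and a methyl group sit on C6, and C1 next to it carries the oxygen, in the reaction as drawn: `CC[C:6](C)=[C:1]=O.C1[CH:9]=[CH:4]1>>CC[C@@:6]1(C)[C:1](=O)[C@@H:9]2C[C@H:4]12`. As drawn, from left to right, this step is a [2+2] cycloaddition of a ketene with an alkene to a cyclobutanone.

What is each molecule? The ketene `CC[C:6](C)=[C:1]=O` is a chain of three atoms joined by two double bonds: C6, C1 and the oxygen. C6 holds no hydrogen, and C1 is bonded only to C6 and the oxygen. The alkene `[CH:4]1=[CH:9]C1` is a three-membered ring of C9, C4 and a methylene group. C9 and C4 share the double bond, each bears one hydrogen, and each is bonded to the methylene carbon.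

Which new bonds join the two molecules? Two bonds form in this step, and none breaks as drawn. The new bond C6-C4 joins the carbon with the ethyl and methyl groups to one alkene carbon. The new bond C1-C9 joins the carbon with the oxygen to the other alkene carbon.

What becomes of the double bonds? C6-C1 drops to a single bond, and C9-C4 drops to a single bond. The double bond between C1 and the oxygen stands on both sides of the arrow.

Which groups take no part? The ethyl group, the methyl group and the methylene group keep their bonds as drawn.

What is new in the product `CC[C@@:6]1(C)[C:1](=O)[C@@H:9]2C[C@@H:4]21`? A four-membered ring of C6, C1, C9 and C4 shares the C9-C4 bond with the three-membered ring. C1 is its ketone carbon, C6 now bears four carbon neighbours, and C9 and C4 each keep one hydrogen.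

Counted from the separated molecules; in this class two molecules meet at the saddle point; all at B3LYP-D3(BJ)/def2-SVP in the gas phase, the geometries and harmonic frequencies too. Zero-point energy is what a molecule's vibrations keep at absolute zero; a barrier takes in its change from starting point to saddle point. A correction of +0.9 kcal/mol leads from 14.3 kcal/mol in electronic energy to 15.2 kcal/mol with zero-point energy. 86 reactions of the class are counted: their median correction is +1.4 kcal/mol, and four of five run from +0.9 kcal/mol to +1.9 kcal/mol. Among these reactions a correction of +1.4 kcal/mol brought the electronic barrier to the one with zero-point energy, within a margin of 0.5 kcal/mol, in at least four cases in five. For this reaction the sum is 15.7 kcal/mol, the computed barrier 15.2 kcal/mol: a gap of 0.5 kcal/mol, inside the margin.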